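Student: For the step `CCOc1cc(C)[c:2]([N:8]=[N+:6]=[N-:3])[n:9]c1>>CCOc1cc(C)[c:2]2[n:9](c1)[n:3][n:6][n:8]2`, what do people mean by "the barrier", when one saddle point seems to carry several numbers?

Tutor: Start with the bonds. N9-N3 has to form, joining the ring nitrogen N9 to the terminal azide nitrogen N3, and the drawing marks no bond as broken. The product carries a new five-membered ring, fused to the six-membered ring already present. The step drawn here, read from left to right, is an azide-tetrazole ring closure.

Three things are open. How high is the saddle point of this closure? How far does that number move from one kind of energy to the next? From which point is it counted? Let us fix our terms before any number: unless something else is named, barriers are counted from the reactant at its lowest located minimum and given in electronic energy, in the gas phase, at ωB97M-V/def2-TZVP//B3LYP-D3(BJ)/def2-SVP. For the closure itself, the calculation gives a 20.8 kcal/mol barrier above the reactant at its lowest located minimum, in electronic energy at ωB97M-V/def2-TZVP//B3LYP-D3(BJ)/def2-SVP in the gas phase.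

Now take the kinds of energy one at a time. Zero-point energy comes in next, and the closure has a 20.4 kcal/mol barrier above the reactant at its lowest located minimum, in electronic energy with zero-point energy at ωB97M-V/def2-TZVP//B3LYP-D3(BJ)/def2-SVP in the gas phase. On to enthalpy, where the saddle point carries a 19.7 kcal/mol barrier above the reactant at its lowest located minimum, in enthalpy at ωB97M-V/def2-TZVP//B3LYP-D3(BJ)/def2-SVP in the gas phase. Free energy comes next, with a 21.2 kcal/mol barrier above the reactant at its lowest located minimum, in free energy (harmonic, 1 atm) at ωB97M-V/def2-TZVP//B3LYP-D3(BJ)/def2-SVP in the gas phase.

You will also meet a further treatment of the soft vibrations. The treatment of low modes after Grimme gives each vibration an entropy between that of a harmonic oscillator and that of a free rotor, closer to the rotor the softer the vibration, while zero-point energy and enthalpy stay harmonic. With that treatment, the closure has a 21.1 kcal/mol barrier above the reactant at its lowest located minimum, in free energy (low modes after Grimme, 1 atm) at ωB97M-V/def2-TZVP//B3LYP-D3(BJ)/def2-SVP in the gas phase. The standard state is the last thing to change. Here the closure has a 21.2 kcal/mol barrier above the reactant at its lowest located minimum, in free energy (harmonic, 1 M) at ωB97M-V/def2-TZVP//B3LYP-D3(BJ)/def2-SVP in the gas phase, and with the soft vibrations treated as just described, a 21.1 kcal/mol barrier above the reactant at its lowest located minimum, in free energy (low modes after Grimme, 1 M) at ωB97M-V/def2-TZVP//B3LYP-D3(BJ)/def2-SVP in the gas phase.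

Where does the count start? The step involves one molecule, and all the barriers above share one zero. The minimum at the reactant end of the path is a starting point of its own, and from it the closure has a 19.6 kcal/mol barrier above the minimum at the reactant end of the path, in electronic energy at ωB97M-V/def2-TZVP//B3LYP-D3(BJ)/def2-SVP in the gas phase.

Where does the step lead? The closure has a reaction energy that comes to -6.4 kcal/mol between the minima at the two ends of the path, in electronic energy at ωB97M-V/def2-TZVP//B3LYP-D3(BJ)/def2-SVP in the gas phase. The path shows a reaction energy that comes to -0.1 kcal/mol between the minima at the two ends of the path, in electronic energy at B3LYP-D3(BJ)/def2-SVP in the gas phase.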